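What can be trusted before any calculation is the drawing: `CC/[CH:4]=[N+:2](/C)[CH2-:1].CC(C)[C:5]#[CH:8]>>CC[C@H:4]1[N:2](C)[CH2:1][CH:8]=[C:5]1C(C)C`. C4 carries an ethyl group and one hydrogen and is doubly bonded to N2. N2 bears a methyl group and the formal positive charge. C1 is a bare methylene end with the formal negative charge. In the alkyne, C5 carries an isopropyl group and C8 carries only hydrogen. The new bonds are C4-C5 and C1-C8, and the product ring has five atoms.

As drawn, from left to right, this step is a 1,3-dipolar cycloaddition of an azomethine ylide to an alkyne.

What could be said from this alone? The forecaster reasoned that the ylide would be highly reactive. It expected the unactivated alkyne to push the barrier up. The forecaster reasoned that the alkyne's pi bond and the ylide's pi system would be traded for two new sigma bonds. It expected the charge separation to be quenched and the product to keep a strong alkene. The reaction should therefore release a great deal of energy.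

These are claims, and each needs a number. To fix the terms, energies are given in electronic energy at ωB97M-V/def2-TZVP//B3LYP-D3(BJ)/def2-SVP in the gas phase and a barrier is counted from the separated molecules, unless something else is named.

How high is the saddle point itself? The calculation finds a 2.5 kcal/mol barrier at ωB97M-V/def2-TZVP//B3LYP-D3(BJ)/def2-SVP in the gas phase, in electronic energy, above the separated molecules. The blind forecast of 12.0 kcal/mol for the barrier in electronic energy above the separated molecules at ωB97M-V/def2-TZVP//B3LYP-D3(BJ)/def2-SVP in the gas phase proved 9.5 kcal/mol too high.

Is a bare electronic value enough, though? What does the zero-point term do to it? Next comes a 4.3 kcal/mol barrier at ωB97M-V/def2-TZVP//B3LYP-D3(BJ)/def2-SVP in the gas phase, in electronic energy with zero-point energy, above the separated molecules. The next quantity to ask for is the heat taken up at constant pressure on the way to the saddle point. That quantity comes out as a 3.6 kcal/mol barrier at ωB97M-V/def2-TZVP//B3LYP-D3(BJ)/def2-SVP in the gas phase, in enthalpy, above the separated molecules. And free energy? Here the answer is a 17.3 kcal/mol barrier at ωB97M-V/def2-TZVP//B3LYP-D3(BJ)/def2-SVP in the gas phase, in free energy (harmonic, 1 atm), above the separated molecules. Does the handling of the low modes matter? Treating them after Grimme yields a 17.8 kcal/mol barrier at ωB97M-V/def2-TZVP//B3LYP-D3(BJ)/def2-SVP in the gas phase, in free energy (low modes after Grimme, 1 atm), above the separated molecules. One choice remains open, the standard state, and the alternative brings a 15.4 kcal/mol barrier at ωB97M-V/def2-TZVP//B3LYP-D3(BJ)/def2-SVP in the gas phase, in free energy (harmonic, 1 M), above the separated molecules and a 15.9 kcal/mol barrier at ωB97M-V/def2-TZVP//B3LYP-D3(BJ)/def2-SVP in the gas phase, in free energy (low modes after Grimme, 1 M), above the separated molecules.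

All of these count from molecules far apart. What if the count starts where the two partners already lie together? That zero gives a 6.0 kcal/mol barrier at ωB97M-V/def2-TZVP//B3LYP-D3(BJ)/def2-SVP in the gas phase, in electronic energy, above the complex of the two partners. Its free-energy counterpart is an 8.8 kcal/mol barrier at ωB97M-V/def2-TZVP//B3LYP-D3(BJ)/def2-SVP in the gas phase, in free energy (harmonic, 1 M), above the complex of the two partners.

How far apart do the two zeros lie with the smaller basis? Counted from the complex of the two partners the barrier in electronic energy at B3LYP-D3(BJ)/def2-SVP in the gas phase is 5.2 kcal/mol higher than counted from the separated molecules. Keep basis-set superposition in mind: with a double-zeta basis, partners that sit close use each other's basis functions, so the complex and the saddle point both come out a few kcal/mol too low relative to the separated molecules.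

Where does the step lead?

The path closes with a reaction energy of -81.0 kcal/mol at ωB97M-V/def2-TZVP//B3LYP-D3(BJ)/def2-SVP in the gas phase, in electronic energy, between the minima at the two ends of the path. The geometry method has a reaction energy of -78.0 kcal/mol at B3LYP-D3(BJ)/def2-SVP in the gas phase, in electronic energy, between the minima at the two ends of the path. The two sides show a reaction energy of -86.0 kcal/mol at ωB97M-V/def2-TZVP//B3LYP-D3(BJ)/def2-SVP in the gas phase, in electronic energy, between the separate, relaxed molecules of the two sides. The blind forecast of -65.0 kcal/mol for the reaction energy in electronic energy between the separate, relaxed molecules of the two sides at ωB97M-V/def2-TZVP//B3LYP-D3(BJ)/def2-SVP in the gas phase proved 21.0 kcal/mol too high.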